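On seeing `N#C[C:6]1(C#N)[CH2:5][N:7]1c1cccc([N+](=O)[O-])c1>>N#C[C-:6](C#N)[N+:7](c1cccc([N+](=O)[O-])c1)=[CH2:5]`, the forecaster thought of the two cyano groups on C6 and of what they would do for a negative charge on that carbon.

As drawn, from left to right, this step is a ring opening of an aziridine to an azomethine ylide.

The drawing can be read plainly. On the left stands a three-membered ring made of two carbons and one nitrogen: C6, C5 and N7. C6 bears both cyano groups, C5 is a bare methylene, and N7 carries a phenyl ring with a nitro group in the meta position. On the right the ring is open. C6-C5 breaks, N7-C5 rises to a double bond, N7 carries a formal positive charge and C6 a formal negative one. Nothing is added and nothing leaves, and the cyano groups and the nitrophenyl group stay where they were drawn.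

The forecaster reasoned that the cyano groups would spread the negative charge very well. It thought these two groups were the key feature of the molecule. It argued that opening the small ring should help the step along. The nitrophenyl group on N7 was thought to pull density from nitrogen and so to oppose the positive charge there a little, while its ring should also steady the separated charges through conjugation with nitrogen. The methylene end was expected to do nothing special beyond becoming the carbon of the new double bond. The forecaster judged that the open form would still have to pay for its separated charges. The forecaster inferred a figure for the barrier from this balance. The forecaster pictured C6-C5 stretched at the saddle point but short of the open geometry. It reasoned that the charge separation would be only partly developed there, and it judged that the transition state would be central.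

Now to the calculation. The path runs in one stage, and its saddle point has a single imaginary frequency of 457i cm-1.

The bond that opens is the place to look. The optimised structures have C6-C5 measuring 1.52 Å at the reactant end of the path and C6-C5 measuring 2.02 Å at the transition state. The forecast of 2.10 Å for C6-C5 is 0.08 Å longer than the calculated value and counts as a hit.

Next come the two bonds that change, seen through their electrons. By bond order is meant the Wiberg bond order in the IAO basis, by charge the IAO charge, at B3LYP-D3(BJ)/def2-SVP. The saddle point carries a bond order of 0.51 for C6-C5 at the transition state and a bond order of 1.23 for N7-C5. For the bond that opens, C6-C5 stands at 58% of its change in bond order. Where the saddle point sits on the path is the next question. The blind forecast that the transition state would be central holds: the transition state is central.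

The two carbons of the ring bond deserve a look of their own. The computed structures put C6 with a charge of 0.05 e at the reactant end of the path and C5 with a charge of -0.12 e. Beside these stand C6 with a charge of -0.03 e at the transition state and C5 with a charge of -0.10 e.

With the structures read, the energies can come in. What follows is free energy (low modes after Grimme, 1 M) at ωB97X-D/def2-TZVP on geometries from B3LYP-D3(BJ)/def2-SVP in the gas phase wherever nothing else is named, with each barrier counted from the minimum at the reactant end of the path. The ring opening carries a 6.7 kcal/mol reaction energy in free energy (low modes after Grimme, 1 M) between the minima at the two ends of the path at ωB97X-D/def2-TZVP//B3LYP-D3(BJ)/def2-SVP in the gas phase.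

What do surroundings do to the climb? Going from the gas phase to a conductor-like polarizable continuum model of acetonitrile at B3LYP-D3(BJ)/def2-SVP, in electronic energy, lowers the barrier, counted from the reactant at its lowest located minimum, by 2.2 kcal/mol. Going from the gas phase to the SMD (solvation model based on density) continuum model of acetonitrile at B3LYP-D3(BJ)/def2-SVP, in electronic energy, lowers the barrier, counted from the reactant at its lowest located minimum, by 2.0 kcal/mol. The other solvent comes next, again under two models. Going from the gas phase to a conductor-like polarizable continuum model of toluene at B3LYP-D3(BJ)/def2-SVP, in electronic energy, moves the barrier, counted from the reactant at its lowest located minimum, by 1.0 kcal/mol, which counts as about the same. The second model of it gives its own answer. Going from the gas phase to the SMD (solvation model based on density) continuum model of toluene at B3LYP-D3(BJ)/def2-SVP, in electronic energy, lowers the barrier, counted from the reactant at its lowest located minimum, by 1.2 kcal/mol.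

That leaves the height of the climb itself, across the functionals. On the geometries optimised at B3LYP-D3(BJ)/def2-SVP, the saddle point's and those of the minima on both sides, the barrier in free energy (low modes after Grimme, 1 M) above the minimum at the reactant end of the path in the gas phase comes to 23.7 kcal/mol at B3LYP-D3(BJ)/def2-SVP, 24.8 kcal/mol at B3LYP/6-31G(d), 31.9 kcal/mol at M06-2X/6-311+G(d,p), 28.3 kcal/mol at PBE0-D3(BJ)/def2-TZVP and 30.4 kcal/mol at ωB97X-D/def2-TZVP. The blind forecast of 30.0 kcal/mol for the barrier in free energy (low modes after Grimme, 1 M) above the minimum at the reactant end of the path at ωB97X-D/def2-TZVP//B3LYP-D3(BJ)/def2-SVP in the gas phase lies 0.4 kcal/mol under the calculated value and counts as a hit.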